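Start with what sits on the reacting atoms in `F/[CH:1]=[CH:3]/[CH:7]=[CH2:4].Fc1cccc([CH:8]=[O:2])c1>>Fc1cccc([C@@H:8]2[CH2:4][CH:7]=[CH:3][C@H:1](F)[O:2]2)c1`. C1 carries a fluorine, and C4 is the methylene end of the diene. C8 is the aldehyde carbon, and it bears a ring with a fluorine in the meta position, while O2 is the carbonyl oxygen. Two bonds form, C4-C8 and C1-O2, and a six-membered ring closes. C7-C3 rises to a double bond, while C4-C7, C3-C1 and C8-O2 each drop to a single bond. As drawn, from left to right, this step is a hetero-Diels-Alder reaction of a diene with a heterodienophile.

What would you guess from these structures alone? The forecaster reasoned that a carbonyl group should pair poorly with a plain diene because its pi bond should be strong. It thought the oxygen end should be a weak acceptor for the diene terminus. The forecaster judged that the fluorine on C1 should hurt somewhat by lowering the electron richness at that terminus. The meta fluorine should mildly activate C8 as an acceptor. Without a Lewis acid the barrier should sit well above that of an all-carbon cycloaddition with an activated alkene. For the reaction energy the forecaster reasoned that two pi bonds would be traded for two sigma bonds, with conjugation lost in the diene and at the aryl carbonyl. It expected less release than in all-carbon cases because the carbonyl pi bond should be strong.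

So how high is the saddle point? Unless something else is named, an energy here is an electronic energy at ωB97M-V/def2-TZVP on geometries from B3LYP-D3(BJ)/def2-SVP in the gas phase and a barrier is counted from the separated molecules. The calculation gives a 21.6 kcal/mol barrier at ωB97M-V/def2-TZVP//B3LYP-D3(BJ)/def2-SVP in the gas phase, in electronic energy, above the separated molecules. The blind forecast of 27.0 kcal/mol for the barrier in electronic energy above the separated molecules at ωB97M-V/def2-TZVP//B3LYP-D3(BJ)/def2-SVP in the gas phase came out 5.4 kcal/mol too high.

Where else can you start the count? Start from the complex and you get a 23.9 kcal/mol barrier at ωB97M-V/def2-TZVP//B3LYP-D3(BJ)/def2-SVP in the gas phase, in electronic energy, above the complex of the two partners. Counted from the complex of the two partners the barrier in electronic energy at B3LYP-D3(BJ)/def2-SVP in the gas phase is 4.0 kcal/mol higher than counted from the separated molecules. Keep basis-set superposition in mind: with a double-zeta basis, partners that sit close use each other's basis functions, so the complex and the saddle point both come out a few kcal/mol too low relative to the separated molecules.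

Now hold the geometries fixed and change the method. The barrier in electronic energy above the separated molecules in the gas phase, always with the saddle point and the minima on both sides as optimised at B3LYP-D3(BJ)/def2-SVP, comes to 16.8 kcal/mol at B3LYP-D3(BJ)/def2-SVP, 25.5 kcal/mol at B3LYP/6-31G(d), 20.0 kcal/mol at M06-2X/6-311+G(d,p), 22.3 kcal/mol at ωB97X-D/6-311+G(d,p) and 21.6 kcal/mol at ωB97M-V/def2-TZVP. Take each against the geometry's own level. In the case of the smallest basis, from B3LYP-D3(BJ)/def2-SVP to B3LYP/6-31G(d)//B3LYP-D3(BJ)/def2-SVP the barrier, counted from the separated molecules, rises by 8.7 kcal/mol (this shift includes the effect of dropping the dispersion correction); both barriers are in electronic energy in the gas phase. Next in the row, from B3LYP-D3(BJ)/def2-SVP to M06-2X/6-311+G(d,p)//B3LYP-D3(BJ)/def2-SVP the barrier, counted from the separated molecules, rises by 3.2 kcal/mol; both barriers are in electronic energy in the gas phase. For the remaining comparison, from B3LYP-D3(BJ)/def2-SVP to ωB97X-D/6-311+G(d,p)//B3LYP-D3(BJ)/def2-SVP the barrier, counted from the separated molecules, rises by 5.5 kcal/mol; both barriers are in electronic energy in the gas phase.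

What does a continuum solvent do? Going from the gas phase to a conductor-like polarizable continuum model of acetonitrile at B3LYP-D3(BJ)/def2-SVP, in electronic energy, raises the barrier, counted from the separated molecules, by 1.2 kcal/mol. With the second model of that solvent, going from the gas phase to the SMD (solvation model based on density) continuum model of acetonitrile at B3LYP-D3(BJ)/def2-SVP, in electronic energy, moves the barrier, counted from the separated molecules, by 0.6 kcal/mol: the two values count as about the same. Now the other solvent. Going from the gas phase to a conductor-like polarizable continuum model of toluene at B3LYP-D3(BJ)/def2-SVP, in electronic energy, moves the barrier, counted from the separated molecules, by 0.7 kcal/mol: the two values count as about the same. Going from the gas phase to the SMD (solvation model based on density) continuum model of toluene at B3LYP-D3(BJ)/def2-SVP, in electronic energy, moves the barrier, counted from the separated molecules, by 0.7 kcal/mol: the two values count as about the same.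

Where does the step lead? The path ends with a -26.7 kcal/mol reaction energy at ωB97M-V/def2-TZVP//B3LYP-D3(BJ)/def2-SVP in the gas phase, in electronic energy, between the minima at the two ends of the path. The geometry's own level has a -23.3 kcal/mol reaction energy at B3LYP-D3(BJ)/def2-SVP in the gas phase, in electronic energy, between the minima at the two ends of the path. The separate molecules show a -29.0 kcal/mol reaction energy at ωB97M-V/def2-TZVP//B3LYP-D3(BJ)/def2-SVP in the gas phase, in electronic energy, between the separate, relaxed molecules of the two sides. The blind forecast of -15.0 kcal/mol for the reaction energy in electronic energy between the separate, relaxed molecules of the two sides at ωB97M-V/def2-TZVP//B3LYP-D3(BJ)/def2-SVP in the gas phase came out 14.0 kcal/mol too high.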